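How high is the barrier for opening this four-membered ring, and how much does that number depend on the level of theory?

Let us start with the bonds, reading them off the reaction `CO[C@H:7]1[C:6](=O)[CH:9]=[C:5]1Br>>CO/[CH:7]=[C:5](\Br)[CH:9]=[C:6]=O`. C6-C7 breaks. C5-C7 rises to a double bond, C6-C9 rises to a double bond, and C9-C5 drops to a single bond. No pair of atoms that was unconnected in the reactant becomes bonded. The step drawn here, read from left to right, is an electrocyclic ring opening of a cyclobutenone to a vinylketene.

Look at the atoms as drawn. The reactant has a four-membered ring of C5, C6, C7 and C9, with the methoxy group on C7, the bromine on C5 and the carbonyl oxygen on C6. In the product the ring is gone and the four carbons form an open chain running C7, C5, C9, C6. C7 still carries the methoxy group, C5 still carries the bromine, and C6 still carries its oxygen.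

The saddle point and the minima on both sides were optimised at B3LYP-D3(BJ)/def2-SVP in the gas phase. Every other level here is a single point: the energy of those fixed structures, with no new optimisation. Your question now divides in two. How high is the saddle point above the reactant? And how far does that number differ from one level to another? Energies are given in electronic energy at B3LYP-D3(BJ)/def2-SVP in the gas phase, unless something else is named, and a barrier is counted from the reactant at its lowest located minimum.

In the calculation, the ring opening has a 19.1 kcal/mol barrier in electronic energy above the reactant at its lowest located minimum at B3LYP-D3(BJ)/def2-SVP in the gas phase. A single point with another basis set yields a 19.3 kcal/mol barrier in electronic energy above the reactant at its lowest located minimum at B3LYP-D3(BJ)/6-31G(d)//B3LYP-D3(BJ)/def2-SVP in the gas phase. Then comes a different functional with a different basis set, and the step has a 20.5 kcal/mol barrier in electronic energy above the reactant at its lowest located minimum at PBE0-D3(BJ)/def2-TZVP//B3LYP-D3(BJ)/def2-SVP in the gas phase.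

Now the two ends of the step, the ring and the open chain. For these the optimised structures have a reaction energy in electronic energy between the separate, relaxed molecules of the two sides at B3LYP-D3(BJ)/def2-SVP in the gas phase that comes to -5.2 kcal/mol. The single point with the other basis set yields a reaction energy in electronic energy between the separate, relaxed molecules of the two sides at B3LYP-D3(BJ)/6-31G(d)//B3LYP-D3(BJ)/def2-SVP in the gas phase that comes to -3.0 kcal/mol. The single point with the different functional yields a reaction energy in electronic energy between the separate, relaxed molecules of the two sides at PBE0-D3(BJ)/def2-TZVP//B3LYP-D3(BJ)/def2-SVP in the gas phase that comes to -1.4 kcal/mol.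

That leaves the barrier at each single point, taken in the same order against the level of the optimisation. Set against B3LYP-D3(BJ)/def2-SVP, B3LYP-D3(BJ)/6-31G(d)//B3LYP-D3(BJ)/def2-SVP moves the barrier, counted from the reactant at its lowest located minimum, by 0.2 kcal/mol, which counts as about the same, both in electronic energy in the gas phase. For the last of the three levels, set against B3LYP-D3(BJ)/def2-SVP, PBE0-D3(BJ)/def2-TZVP//B3LYP-D3(BJ)/def2-SVP raises the barrier, counted from the reactant at its lowest located minimum, by 1.4 kcal/mol, both in electronic energy in the gas phase.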